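The drawing `N#CC[N:3]=[N+:7]=[N-:8].C/[CH:4]=[CH:5]/C=O>>C[C@H:4]1[N:8]=[N:7][N:3](CC#N)[C@@H:5]1C=O` places a cyanomethyl group on N3, the azide nitrogen that bears carbon, and sets a methyl group on C4 and an aldehyde group on C5 of the alkene. As drawn, from left to right, this step is a 1,3-dipolar cycloaddition of an azide to an alkene.

The azide is a chain of three nitrogens, with a formal positive charge on the central N7 and a formal negative charge on the terminal N8. The alkene is an unsaturated aldehyde: C4 and C5 each bear one hydrogen, and the methyl and aldehyde groups stand trans across the double bond. Two bonds form, N3-C5 and N8-C4. C4-C5 drops to a single bond, and N3-N7 drops to a single bond. In the product, N3 carries three single bonds, to N7, to C5 and to the methylene carbon of the cyanomethyl group, while N7 and N8 share a double bond and carry no formal charge. The product is a neutral triazoline, and C4 and C5 are drawn as its two stereocentres.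

Every structure stays as optimised in the gas phase; a solvent model changes the energy alone; every barrier here is an electronic energy at B3LYP-D3(BJ)/def2-SVP; every barrier is taken from the separated molecules. This step's barrier stands at 12.2 kcal/mol in the gas phase and at 13.9 kcal/mol in a conductor-like polarizable continuum model of toluene, and the shift is +1.7 kcal/mol. Looking at all 759 counted steps of this class, the shift of the barrier has +0.9 kcal/mol as its median and +0.4 kcal/mol to +1.6 kcal/mol as the span of eight in ten; this step is one of the counted; it lies above that span. When a further step of the class is taken up, add 0.9 kcal/mol to its barrier in the gas phase to estimate the one in the conductor-like model of toluene, in most cases within 0.7 kcal/mol, the span's greatest distance from the median; that margin is on the change of medium alone; the margin of this class is larger than half of its median shift (0.7 kcal/mol against 0.9 kcal/mol): in eight of ten counted steps the barrier shifts the same way, by +0.4 kcal/mol at one end and +1.6 kcal/mol at the other. With this step's own numbers the rule reads 12.2 kcal/mol plus 0.9 kcal/mol, or 13.1 kcal/mol, beside 13.9 kcal/mol computed in the conductor-like model of toluene, a distance of 0.8 kcal/mol, outside the margin; had nothing been added, 1.7 kcal/mol would lie between the two.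

How often such an estimate holds was counted on some computed cases of the class; for further cases it may hold less often.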